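Which bonds change in this step, between which atoms, and what does each reacting atom bear in the products? As drawn in `COC(OC)[CH2:9][CH2:4][O:6][CH:8]=[O:7]>>COC(OC)[CH:9]=[CH2:4].[O:6]=[CH:8][OH:7]`, C4 is a methylene carbon with O6 of a formate ester on it. C9, the methylene carbon next to it, carries H9, a second hydrogen and the acetal carbon with its two methoxy groups. O7 is the carbonyl oxygen on C8, and C8 carries one hydrogen of its own. The step drawn here, read from left to right, is an ester pyrolysis (syn elimination of an acid from a carboxylic or carbonic ester).

The reactant is an unbranched chain of three carbons, the acetal carbon, C9 and C4, ending at C4 in the formate group of O6, C8 and O7. The products are two molecules: an alkene that keeps the acetal carbon and both methoxy groups, and formic acid. Six bonds change, all among the atoms H9, C9, C4, O6, C8 and O7. Two bonds break: H9-C9 and C4-O6. One bond forms: H9-O7, between the hydrogen on C9 and the carbonyl oxygen of the ester. The other three bonds stay between the same atoms and change their order. C9-C4 rises to a double bond. O6-C8 rises to a double bond. C8-O7 drops to a single bond. The acetal carbon, its methoxy groups, the two hydrogens on C4 and the hydrogen on C8 stand outside these changes. At the saddle point the reacting atoms form a ring of six atoms. In the alkene, C9 now bears the acetal carbon and one hydrogen, and C4 is a methylene end. In the acid, O7 bears the former H9 as a hydroxyl group, and O6 is the carbonyl oxygen on C8.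

In this class one molecule passes through the saddle point; level, geometries and harmonic frequencies: B3LYP-D3(BJ)/def2-SVP, gas phase; both barriers count from the reactant at its lowest located minimum. Zero-point energy is what a molecule's vibrations keep at absolute zero; a barrier takes in its change from starting point to saddle point. In electronic energy 47.6 kcal/mol, with zero-point energy 42.7 kcal/mol: this reaction's correction comes to -4.9 kcal/mol. In the 208 reactions counted for this class the median correction is -4.7 kcal/mol, four in five from -5.1 kcal/mol to -4.2 kcal/mol. What to try on a further reaction of the class: take off 4.7 kcal/mol, allow a margin of 0.5 kcal/mol; at least four cases in five stayed inside that. Here: 47.6 kcal/mol less 4.7 kcal/mol leaves 42.9 kcal/mol, against 42.7 kcal/mol computed: 0.2 kcal/mol apart, inside the margin.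

How often such an estimate holds was counted on some computed cases of the class; for further cases it may hold less often.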